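Which bonds have to be made, and which broken, in `O=[C:2]=[CH:8]F.C[C:5]1=[CH:4]C1>>C[C@:5]12C[C@H:4]1[C@H:8](F)[C:2]2=O`? As drawn, from left to right, this step is a [2+2] cycloaddition of a ketene with an alkene to a cyclobutanone. Two bonds form, C8-C4 and C2-C5. And which bonds are lost? Look at the two double bonds between the reacting carbons: C8-C2 drops to a single bond, C5-C4 drops to a single bond, and no bond breaks outright. What do you start from? The ketene `O=[C:2]=[CH:8]F` carries a fluorine and a hydrogen on C8, and C2 is the carbon that bears the oxygen. The alkene `C[C:5]1=[CH:4]C1` is a cyclopropene, a three-membered ring in which C5 bears a methyl group and C4 bears a hydrogen. And what do you end with? The product `C[C@:5]12C[C@H:4]1[C@H:8](F)[C:2]2=O` is a single molecule of two rings that share C5-C4: the three-membered ring of the alkene and a four-membered ring of C2, C5, C4 and C8. It is drawn with a defined configuration at C5, C4 and C8. Each reaction energy is the difference between the separate, relaxed molecules of the two sides: what the product side has, less what the reactant side has; in this class two molecules become one; everything here is at B3LYP-D3(BJ)/def2-SVP in the gas phase, the geometries and harmonic frequencies too. A correction of +5.0 kcal/mol leads from this step's reaction energy of -65.0 kcal/mol in electronic energy to -60.0 kcal/mol with zero-point energy. The correction is a change in zero-point energy, the energy that every vibration keeps even at absolute zero: two molecules end as one, so free motion has turned into further vibrations, and the product side holds more zero-point energy. Leaving the class aside and counting all 22,029 computed steps in which two molecules become one, none larger than 28 non-hydrogen atoms, +4.5 kcal/mol is the median correction, and from +3.4 kcal/mol to +5.6 kcal/mol lie four in five; so a step of no known class is estimated by its electronic reaction energy plus 4.5 kcal/mol, with 1.1 kcal/mol as the margin. That count is mostly of cycloadditions, though, and a whole class of any kind can lie outside its margin. In this class by itself 85 steps are counted: a median correction of +4.1 kcal/mol, with four in five from +3.5 kcal/mol to +5.0 kcal/mol; the step told here stands at the upper end of that range. The reaction energy with zero-point energy of a further step of this class is estimated by its electronic reaction energy plus 4.1 kcal/mol, the margin being 0.9 kcal/mol, as far as that range reaches from the median; the margins told here describe the correction's spread, not the reaction energy's accuracy. For this step the count of molecules alone leads to -60.5 kcal/mol, the calculation to -60.0 kcal/mol: a gap of 0.5 kcal/mol, inside the count's margin of 1.1 kcal/mol. By the class's median, -65.0 kcal/mol plus 4.1 kcal/mol, the estimate for this step is -60.9 kcal/mol: a gap of 0.9 kcal/mol to the computed -60.0 kcal/mol, inside the class's margin of 0.9 kcal/mol; the nearer estimate is the coarser one.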